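`C/[N:9]=[N+:7](\C)[N-:1]C(=O)C(F)(F)F.FC(F)(F)[C:8]#[CH:5]`

How high is the barrier when this three-nitrogen chain closes onto an alkyne, and what changes along with it as the group on C8 is swapped?

Start with the drawing, and read the chain from end to end. It is the same in all four members: `C/[N:9]=[N+:7](\C)[N-:1]C(=O)C(F)(F)F`. At one end stands N1, which bears the trifluoroacetyl group and the formal negative charge. In the middle stands N7, with a methyl group and the formal positive charge. At the other end stands N9, with a methyl group of its own and a double bond to N7. The alkyne has two reacting carbons: C5 bears a hydrogen, and C8 bears the group that varies. The four alkynes are `C#CC(F)(F)F` for the trifluoromethyl member, `C#CC` for the methyl member, `C#CC(F)F` for the difluoromethyl member and `C#CSC` for the methylthio member.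

Now look at what the reaction does, taking the trifluoromethyl member as the example: `C/[N:9]=[N+:7](\C)[N-:1]C(=O)C(F)(F)F.FC(F)(F)[C:8]#[CH:5]>>C[N:9]1[N:7](C)[N:1](C(=O)C(F)(F)F)[CH:5]=[C:8]1C(F)(F)F`. Two bonds form in every member, N9-C8 and N1-C5. The N9-N7 double bond drops to a single bond, and the C8-C5 triple bond becomes a double bond. The product is a ring of five atoms, running N9, N7, N1, C5, C8 and back to N9.

What differs sits directly on a reacting atom, C8, the carbon that receives N9. Three of the groups reach C8 through a carbon atom, and they differ in what that carbon carries: three fluorines in the trifluoromethyl group, two fluorines and a hydrogen in the difluoromethyl group, three hydrogens in the methyl group. The methylthio group forms a group of its own, with a sulfur atom bonded to C8 and a methyl group beyond that sulfur.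

What would someone guess from those drawings alone? The forecaster reasoned that the chain would remain electron-rich despite the trifluoroacetyl group. It reasoned that the main interaction would run from a filled orbital of the chain into the empty orbital of the alkyne. Anything that pulled density out of the triple bond should lower that empty orbital and should tighten the interaction. The forecaster expected the trifluoromethyl group to do this most strongly and expected it to give the lowest barrier. The difluoromethyl group should do the same with one fluorine fewer, and it should come next. The forecaster judged the methylthio group to be different in kind. Sulfur should give density to the triple bond yet still polarize it, and it should stabilize developing charge at C8. The forecaster expected the methylthio barrier to stand under the methyl barrier and over the two fluorinated ones. The methyl group should do almost nothing beyond a weak push of density into the alkyne, and the forecaster expected the highest barrier for that member.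

Now we can turn to the calculation, where the level is ωB97M-V/def2-TZVP//B3LYP-D3(BJ)/def2-SVP in the gas phase and the energies are given in electronic energy, unless something else is named; a barrier is counted from the separated molecules. As for the four barriers, the blind forecast that the barriers would rise in the order the trifluoromethyl member, the difluoromethyl member, the methylthio member and the methyl member holds: in rising order of the barrier in electronic energy above the separated molecules at ωB97M-V/def2-TZVP//B3LYP-D3(BJ)/def2-SVP in the gas phase: the trifluoromethyl member, 7.9 kcal/mol; the difluoromethyl member, 9.2 kcal/mol; the methylthio member, 13.4 kcal/mol; the methyl member, 14.6 kcal/mol. The four climbs cover a range of 6.7 kcal/mol between the lowest and the highest value of the barrier in electronic energy above the separated molecules at ωB97M-V/def2-TZVP//B3LYP-D3(BJ)/def2-SVP in the gas phase in the series. Beside that stands a range of 6.6 kcal/mol between the lowest and the highest value of the barrier in electronic energy above the separated molecules at B3LYP-D3(BJ)/def2-SVP in the gas phase in the series.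

With the barriers in hand, we can ask what moves along with them, one quantity at a time. Take the energy of the whole reaction next. In rising order of the reaction energy in electronic energy between the separate, relaxed molecules of the two sides at ωB97M-V/def2-TZVP//B3LYP-D3(BJ)/def2-SVP in the gas phase: the trifluoromethyl member, -65.2 kcal/mol, and the difluoromethyl member, -64.2 kcal/mol, about the same; the methylthio member, -61.3 kcal/mol; the methyl member, -59.7 kcal/mol.

Does the reaction energy go along with the barrier here?

Among the four members, in every pair that differs in both, the lower barrier in electronic energy above the separated molecules at ωB97M-V/def2-TZVP//B3LYP-D3(BJ)/def2-SVP in the gas phase goes with the lower reaction energy between the separate, relaxed molecules of the two sides; in one further pair the barrier differs though the reaction energy does not.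

For the atoms themselves, the bond orders are of Wiberg's kind, in the IAO basis and the charges are IAO charges, at B3LYP-D3(BJ)/def2-SVP. Begin with C5, the carbon that bears the hydrogen and bonds to N1. In rising order of the charge on C5 at the transition state: the methyl member, -0.20 e; the methylthio member, -0.17 e; the difluoromethyl member, -0.13 e, and the trifluoromethyl member, -0.12 e, about the same.

Does the charge on C5 go along with the barrier?

Among the four members, in every pair that differs in both, the lower barrier in electronic energy above the separated molecules at ωB97M-V/def2-TZVP//B3LYP-D3(BJ)/def2-SVP in the gas phase goes with the less negative charge on C5 at the transition state; in one further pair the barrier differs though that charge does not.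

Now C8, the carbon that bears the varied group. In rising order of the charge on C8 at the transition state: the methylthio member, -0.20 e; the trifluoromethyl member, -0.12 e; the difluoromethyl member, -0.09 e; the methyl member, -0.02 e.

And does the charge on C8 go along with the barrier?

Among the four members, in four of the six pairs that differ in both, the lower barrier in electronic energy above the separated molecules at ωB97M-V/def2-TZVP//B3LYP-D3(BJ)/def2-SVP in the gas phase goes with the more negative charge on C8 at the transition state, in the other two with the less negative: the two do not go one way together.

Now the distance between N1 and C5 at the transition state. In rising order of the length of N1-C5 at the transition state: the difluoromethyl member, 2.09 Å, and the methylthio member, 2.10 Å, and the trifluoromethyl member, 2.11 Å, about the same; the methyl member, 2.16 Å.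

How far have the two new bonds come at that point? Take the trifluoromethyl member: N9-C8 stands at 28% of its change in bond order at the transition state of the trifluoromethyl member, and N1-C5 stands at 31% of its change in bond order. Put into words, at the transition state of the trifluoromethyl member, N1-C5 and N9-C8 are about equally far along. The methyl member has its own values: N9-C8 stands at 31% of its change in bond order at the transition state of the methyl member, and N1-C5 stands at 31% of its change in bond order. For the difluoromethyl member, the two values are these: N9-C8 stands at 29% of its change in bond order at the transition state of the difluoromethyl member, and N1-C5 stands at 33% of its change in bond order. The sulfur-bearing alkyne comes last, and N1-C5 and N9-C8 are about equally far along at the transition state of the methylthio member. The transition state is early in all four members.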